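`CC(=O)[N-:7][N+:6](C)=[CH2:1].C[CH:9]=[CH2:4]>>CC(=O)[N:7]1[N:6](C)[CH2:1][C@@H:9](C)[CH2:4]1`

`CC(=O)[N-:7][N+:6](C)=[CH2:1].O=C[CH:9]=[CH2:4]>>CC(=O)[N:7]1[N:6](C)[CH2:1][C@H:9](C=O)[CH2:4]1`

The two reactions drawn here belong to one class: read from left to right, each is a 1,3-dipolar cycloaddition of an azomethine imine to an alkene.

In the methyl member and the formyl member alike, the charged partner is the same molecule, `[CH2:1]=[N+:6](C)[N-:7]C(C)=O`. Its chain runs from a methylene end, C1, through a double bond to N6, which carries a methyl group and the formal positive charge, and on to N7, which carries an acetyl group and the formal negative charge. The other partner in each case is a three-carbon alkene whose double bond joins C9 to a terminal methylene, C4. Two bonds form in each reaction: C1-C9 and N7-C4. No link between atoms is lost, but C1-N6 drops to a single bond and C9-C4 drops to a single bond. The one change from member to member is the group on C9: a methyl group in the methyl member, a formyl group in the formyl member. That group sits directly on an atom that gains a new bond. Each product holds a five-membered ring with two nitrogens side by side, and these keep their acetyl and methyl groups. The group from C9 stands on the ring carbon between the two ring methylene carbons.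

Each structure is the one optimised at B3LYP-D3(BJ)/def2-SVP, whatever the level of its energy; the kind of energy and the medium stay the same throughout: electronic energy, in the gas phase; the zero of both barriers is the separated molecules; no lower barrier is named where the two lie within 1.0 kcal/mol. The methyl member's barrier stands at 14.0 kcal/mol and the formyl member's at 4.3 kcal/mol at M06-2X/def2-TZVP; between the two lies a gap of 9.7 kcal/mol, the formyl member being the lower. At ωB97M-V/def2-TZVP the calculation gives 14.0 kcal/mol for the methyl member and 4.3 kcal/mol for the formyl member; between the two lies a gap of 9.7 kcal/mol, the formyl member being the lower. The change from M06-2X/def2-TZVP to ωB97M-V/def2-TZVP moves the methyl member's barrier by 0.0 kcal/mol and the formyl member's by 0.0 kcal/mol; the gap, the formyl member's barrier less the methyl member's, stays at -9.7 kcal/mol: unchanged to the tenth. With 242 pairs of 267 reactions of this class counted, the sizes of the moves have these medians: 0.7 kcal/mol for a barrier, 0.2 kcal/mol for a gap; for eight of ten gaps the move is 0.4 kcal/mol or less; 189 of the pairs have a gap that is called at M06-2X/def2-TZVP: at ωB97M-V/def2-TZVP the order is kept in 182 of these, turned round in none and too close to call in 7; the class's count takes in this pair too. Turning to a further pair of the class, take the gap at M06-2X/def2-TZVP as the estimate of the gap at ωB97M-V/def2-TZVP, usually to within 0.4 kcal/mol; a single barrier is another matter: its median move, 0.7 kcal/mol, is at least twice the gap's, 0.2 kcal/mol; none of these numbers says how accurate either level is. This pair's own move of the gap, 0.0 kcal/mol, lies within the 0.4 kcal/mol that covers eight cases of ten; the pair's order holds: the formyl member has the lower barrier at M06-2X/def2-TZVP and at ωB97M-V/def2-TZVP.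

How often such an estimate holds was counted on some computed cases of the class; for further cases it may hold less often.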